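How high is the barrier when an aryl radical carbon bonds to the terminal carbon of an allyl group on its own molecule? Here is the step as drawn: `CCc1cc(-c2oncc2-c2ccc(cc2)Br)c([c:7]c1OC)OC[CH:8]=[CH2:3]>>c1(-c2c3[c:7]([CH2:3][CH:8]CO3)c(c(c2)CC)OC)c(-c2ccc(cc2)Br)cno1`. As drawn, the step is an attack of an aryl radical on an allyl group that makes a six-membered ring.

Look at the reactant. C7 is the ring carbon with the unpaired electron, and it has two neighbours in the ring: the carbon with the allyl oxygen and the carbon with the methoxy group. That oxygen carries a methylene, the methylene carries C8, and C8 is doubly bonded to the terminal C3. What changes? One bond forms, C3-C7. Nothing breaks as drawn, and C3-C8 falls to a single bond. In the product the unpaired electron sits on C8, now a ring atom.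

Two questions about geometry are open. How close are C3 and C7 at the saddle? The calculation places C3-C7 at 2.27 Å at the transition state, against C3-C7 at 1.51 Å in the path's last minimum. And what happens to the double bond? For it, the optimised structures give C3-C8 of length 1.32 Å at the start of the path, C3-C8 at 1.35 Å at the saddle point and C3-C8 at 1.48 Å in the path's last minimum.

Now the energies. Here, numbers mean gas-phase free energy (low modes treated after Grimme, 298 K, 1 atm), measured from the starting minimum. Both energies and geometries were computed with OrbMol v2 (a neural network potential).

So how high is the climb? The ring closure has an 8.3 kcal/mol barrier. And how does the product compare with the reactant? The step comes with a reaction energy of -33.0 kcal/mol, between the two end minima. The barrier is that of one starting conformer. The potential aims to copy ωB97M-V with def2-TZVPD.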